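`O=C/[CH:6]=[CH:1]/C(F)(F)F.C[C:2](=[O:7])[O:9][OH:10]`

Two bonds to the transferred oxygen have to be made, C6-O10 forms and C1-O10 forms, and a third new bond, H10-O7, forms inside the peracid. Two bonds have to go in exchange: O10-H10 breaks and O10-O9 breaks. The alkene partner is `O=C/[CH:6]=[CH:1]/C(F)(F)F`, in which C6 bears the aldehyde group and C1 bears the trifluoromethyl group. The oxidant is `C[C:2](=[O:7])[O:9][OH:10]`, whose terminal oxygen O10 carries H10 and is joined through O9 to the carbonyl carbon C2. In the products, O10 bridges C6 and C1 in the three-membered ring of `O=C[C@@H:6]1[C@@H:1](C(F)(F)F)[O:10]1`. The former H10 now sits on the former carbonyl oxygen O7 of `C[C:2]([OH:7])=[O:9]`. Along with these changes, C6-C1 drops to a single bond, O9-C2 rises to a double bond, and C2-O7 drops to a single bond. All of this is written as one step, and in the transition state the aldehyde carbonyl group is s-trans to the reacting C6-C1 double bond.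

The saddle point and the minima on both sides were optimised at B3LYP-D3(BJ)/def2-SVP; every other level enters as a single point on those geometries. How high is the barrier at the geometry's own level? What does each of the other levels give on the same geometries? How many kcal/mol lie between each of them and the geometry's own level? One convention comes before any energy: what follows is electronic energy at B3LYP-D3(BJ)/def2-SVP in the gas phase wherever nothing else is named, with each barrier counted from the separated molecules.

For the oxygen transfer the optimisation level yields a barrier of 16.8 kcal/mol in electronic energy above the separated molecules at B3LYP-D3(BJ)/def2-SVP in the gas phase. With the basis set kept, the next level returns a barrier of 19.8 kcal/mol in electronic energy above the separated molecules at PBE0-D3(BJ)/def2-SVP//B3LYP-D3(BJ)/def2-SVP in the gas phase. Turning to the second basis set, the calculation on the same geometries has a barrier of 31.6 kcal/mol in electronic energy above the separated molecules at M06-2X/6-311+G(d,p)//B3LYP-D3(BJ)/def2-SVP in the gas phase. The remaining level, again on those geometries, comes to a barrier of 28.3 kcal/mol in electronic energy above the separated molecules at ωB97X-D/6-311+G(d,p)//B3LYP-D3(BJ)/def2-SVP in the gas phase.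

The reaction energies are taken in the same order of levels. The calculation finds a -44.5 kcal/mol reaction energy in electronic energy between the separate, relaxed molecules of the two sides at B3LYP-D3(BJ)/def2-SVP in the gas phase. Next stands a -50.0 kcal/mol reaction energy in electronic energy between the separate, relaxed molecules of the two sides at PBE0-D3(BJ)/def2-SVP//B3LYP-D3(BJ)/def2-SVP in the gas phase. Then comes a -51.9 kcal/mol reaction energy in electronic energy between the separate, relaxed molecules of the two sides at M06-2X/6-311+G(d,p)//B3LYP-D3(BJ)/def2-SVP in the gas phase. The list closes with a -48.9 kcal/mol reaction energy in electronic energy between the separate, relaxed molecules of the two sides at ωB97X-D/6-311+G(d,p)//B3LYP-D3(BJ)/def2-SVP in the gas phase.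

There remain the shifts of the barrier. Set against B3LYP-D3(BJ)/def2-SVP, PBE0-D3(BJ)/def2-SVP//B3LYP-D3(BJ)/def2-SVP raises the barrier, counted from the separated molecules, by 2.9 kcal/mol, both in electronic energy in the gas phase. Set against B3LYP-D3(BJ)/def2-SVP, M06-2X/6-311+G(d,p)//B3LYP-D3(BJ)/def2-SVP raises the barrier, counted from the separated molecules, by 14.8 kcal/mol, both in electronic energy in the gas phase. Set against B3LYP-D3(BJ)/def2-SVP, ωB97X-D/6-311+G(d,p)//B3LYP-D3(BJ)/def2-SVP raises the barrier, counted from the separated molecules, by 11.5 kcal/mol, both in electronic energy in the gas phase.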